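`COC[C:8](c1ccco1)=[O+:4][BH-:6](C)C`

Note to self, so I stop quoting one number for this saddle point as if nothing else existed. Start with the drawing. C8 carries a methoxymethyl group and a furan ring, joined through the ring carbon next to the ring oxygen, and it is double-bonded to O4. O4 bears a formal plus charge and is bonded to B6, which bears a formal minus charge, two methyl groups and H6. The drawn step: `COC[C:8](c1ccco1)=[O+:4][BH-:6](C)C>>COC[C@@H:8](c1ccco1)[O:4][B:6](C)C`. As drawn, from left to right, this step is a hydride shift from boron to carbon in the Lewis adduct of a borane and a carbonyl compound. On the right, the former H6 is bonded to C8, so the H6-C8 bond forms and the B6-H6 bond breaks. C8-O4 drops to a single bond, and both formal charges are gone.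

How high is the climb between these two ends? And how many numbers can one saddle point carry, depending on the kind of energy, the level and the medium?

Energies are given in electronic energy at ωB97M-V/def2-TZVP//B3LYP-D3(BJ)/def2-SVP in the gas phase, unless something else is named, and a barrier is counted from the reactant at its lowest located minimum. The starting number is a barrier of 11.2 kcal/mol in electronic energy above the reactant at its lowest located minimum at ωB97M-V/def2-TZVP//B3LYP-D3(BJ)/def2-SVP in the gas phase.

Now walk through the kinds of energy, same saddle point each time. Zero-point energy brings a barrier of 10.5 kcal/mol in electronic energy with zero-point energy above the reactant at its lowest located minimum at ωB97M-V/def2-TZVP//B3LYP-D3(BJ)/def2-SVP in the gas phase. The enthalpy of activation is the enthalpy of the saddle point minus that of the reactant, meaning the electronic energy difference with zero-point and thermal terms included. For that quantity the calculation has a barrier of 10.2 kcal/mol in enthalpy above the reactant at its lowest located minimum at ωB97M-V/def2-TZVP//B3LYP-D3(BJ)/def2-SVP in the gas phase. The harmonic treatment gives a barrier of 11.2 kcal/mol in free energy (harmonic, 1 atm) above the reactant at its lowest located minimum at ωB97M-V/def2-TZVP//B3LYP-D3(BJ)/def2-SVP in the gas phase. Treating the low modes after Grimme gives a barrier of 11.0 kcal/mol in free energy (low modes after Grimme, 1 atm) above the reactant at its lowest located minimum at ωB97M-V/def2-TZVP//B3LYP-D3(BJ)/def2-SVP in the gas phase. The standard state is the last switch, with a barrier of 11.2 kcal/mol in free energy (harmonic, 1 M) above the reactant at its lowest located minimum at ωB97M-V/def2-TZVP//B3LYP-D3(BJ)/def2-SVP in the gas phase and a barrier of 11.0 kcal/mol in free energy (low modes after Grimme, 1 M) above the reactant at its lowest located minimum at ωB97M-V/def2-TZVP//B3LYP-D3(BJ)/def2-SVP in the gas phase. The geometry's own level has its own shifts for the walk. There, going from electronic energy to electronic energy with zero-point energy at B3LYP-D3(BJ)/def2-SVP in the gas phase moves the barrier, counted from the reactant at its lowest located minimum, by 0.7 kcal/mol, which counts as about the same, and going from electronic energy to enthalpy at B3LYP-D3(BJ)/def2-SVP in the gas phase moves the barrier, counted from the reactant at its lowest located minimum, by 1.0 kcal/mol, which counts as about the same.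

Now hold the geometries fixed and change the level. On the geometries optimised at B3LYP-D3(BJ)/def2-SVP, the saddle point's and those of the minima on both sides, the barrier in electronic energy above the reactant at its lowest located minimum in the gas phase comes to 12.5 kcal/mol at B3LYP-D3(BJ)/def2-SVP, 11.9 kcal/mol at M06-2X/6-31G(d), 10.4 kcal/mol at PBE0-D3(BJ)/def2-TZVP, 12.1 kcal/mol at ωB97X-D/6-311+G(d,p) and 11.2 kcal/mol at ωB97M-V/def2-TZVP. Three of these get a direct comparison with the level the geometries came from. Set against B3LYP-D3(BJ)/def2-SVP, M06-2X/6-31G(d)//B3LYP-D3(BJ)/def2-SVP moves the barrier, counted from the reactant at its lowest located minimum, by 0.6 kcal/mol, which counts as about the same, both in electronic energy in the gas phase. Next, set against B3LYP-D3(BJ)/def2-SVP, ωB97X-D/6-311+G(d,p)//B3LYP-D3(BJ)/def2-SVP moves the barrier, counted from the reactant at its lowest located minimum, by 0.4 kcal/mol, which counts as about the same, both in electronic energy in the gas phase. Then, set against B3LYP-D3(BJ)/def2-SVP, PBE0-D3(BJ)/def2-TZVP//B3LYP-D3(BJ)/def2-SVP lowers the barrier, counted from the reactant at its lowest located minimum, by 2.1 kcal/mol, both in electronic energy in the gas phase.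

Solvent comes in last, with two continuum models for each of two solvents. Going from the gas phase to a conductor-like polarizable continuum model of toluene at B3LYP-D3(BJ)/def2-SVP, in electronic energy, raises the barrier, counted from the reactant at its lowest located minimum, by 1.5 kcal/mol, and going from the gas phase to the SMD (solvation model based on density) continuum model of toluene at B3LYP-D3(BJ)/def2-SVP, in electronic energy, raises the barrier, counted from the reactant at its lowest located minimum, by 1.9 kcal/mol. For the second solvent, going from the gas phase to a conductor-like polarizable continuum model of acetonitrile at B3LYP-D3(BJ)/def2-SVP, in electronic energy, raises the barrier, counted from the reactant at its lowest located minimum, by 2.8 kcal/mol, and going from the gas phase to the SMD (solvation model based on density) continuum model of acetonitrile at B3LYP-D3(BJ)/def2-SVP, in electronic energy, raises the barrier, counted from the reactant at its lowest located minimum, by 3.8 kcal/mol.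

Where does the step lead? The step has a reaction energy in electronic energy between the minima at the two ends of the path at B3LYP-D3(BJ)/def2-SVP in the gas phase that comes to -39.2 kcal/mol. It also has a reaction energy in electronic energy between the minima at the two ends of the path at ωB97M-V/def2-TZVP//B3LYP-D3(BJ)/def2-SVP in the gas phase that comes to -42.1 kcal/mol.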